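The first molecule, `COc1cccc([C:4](=[O:5])[CH:8]=[C:6]=[O:7])c1`, has a methoxy-substituted phenyl ring on C4. C4 also has a double bond to the acyl oxygen O5 and a single bond to C8. C8 holds one hydrogen and is double-bonded to the ketene carbon C6, which in turn is double-bonded to O7. The second molecule, propyne, `[CH:10]#[C:2]C`, has two different ends: C2 bears the methyl group, C10 bears a hydrogen, and the triple bond lies between them.

What can these two molecules do with each other? The chain O5, C4, C8, C6 has two ends, and each end can take one alkyne carbon. That can happen in two ways. On the substituted carbon at ketene carbon path, O5-C10 and C6-C2 form, giving `COc1cccc(-[c:4]2[cH:8][c:6](=[O:7])[c:2](C)[cH:10][o:5]2)c1`. On the substituted carbon at acyl oxygen path, O5-C2 and C6-C10 form, giving `COc1cccc(-[c:4]2[cH:8][c:6](=[O:7])[cH:10][c:2](C)[o:5]2)c1`. Each product is a six-membered ring with one oxygen in it. The methyl group sits on the ring carbon beside the carbonyl carbon in the first product and on the ring carbon beside the ring oxygen in the second. The rest of the change is shared: C4-C8 rises to a double bond, while O5-C4 and C8-C6 drop to single bonds and C2-C10 drops from a triple to a double bond.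

Which orientation should the structures prefer? The forecaster reasoned that C6 would be the electrophilic end of the chain and that O5 would be its nucleophilic end. The forecaster thought that the methyl group would push electron density toward C10. It reasoned that C10 would attack an electrophile and that positive charge would sit best on C2. The forecaster argued that C10 should pair with C6 and that C2 should pair with O5. The forecaster expected that the substituted carbon at acyl oxygen path would have the lower barrier. The forecaster judged that the gap would stay moderate because a methyl group should be no strong donor.

For all the energies that come now, barriers are counted from the separated molecules; unless something else is named they are given in electronic energy, in the gas phase, at ωB97M-V/def2-TZVP//B3LYP-D3(BJ)/def2-SVP. The blind forecast that the substituted carbon at acyl oxygen path would have the lower barrier holds: the barrier in electronic energy above the separated molecules at ωB97M-V/def2-TZVP//B3LYP-D3(BJ)/def2-SVP in the gas phase on the substituted carbon at ketene carbon path, 25.8 kcal/mol, is higher than that on the substituted carbon at acyl oxygen path, 20.4 kcal/mol. On the size of the difference, the blind forecast of 2.5 kcal/mol for the gap by which the substituted carbon at acyl oxygen path would lie below the other, both barriers taken in electronic energy above the separated molecules at ωB97M-V/def2-TZVP//B3LYP-D3(BJ)/def2-SVP in the gas phase, came out 2.9 kcal/mol too small.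

Where does that leave the two paths? In the calculation, the substituted carbon at acyl oxygen path is favoured over the substituted carbon at ketene carbon path, of the paths computed, and the barrier in electronic energy above the separated molecules at ωB97M-V/def2-TZVP//B3LYP-D3(BJ)/def2-SVP in the gas phase of the substituted carbon at acyl oxygen path lies 5.4 kcal/mol below that of the substituted carbon at ketene carbon path.

What of the two products? The reaction energy in electronic energy between the separate, relaxed molecules of the two sides at ωB97M-V/def2-TZVP//B3LYP-D3(BJ)/def2-SVP in the gas phase on the substituted carbon at ketene carbon path, -55.0 kcal/mol, is higher than that on the substituted carbon at acyl oxygen path, -57.0 kcal/mol.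

How far have the bonds come at the two saddle points? Here by bond order is meant the Wiberg bond order in the IAO basis, by charge the IAO charge, at B3LYP-D3(BJ)/def2-SVP. The transition state is early in both paths, and the two paths are about the same in the mean share of their change in bond order that the two forming bonds have made and the charge on C6, all at the transition state.

The difference appears when the two forming bonds of each path are set against each other: the synchronicity at the transition state of the substituted carbon at ketene carbon path, 0.71, is larger than that at the transition state of the substituted carbon at acyl oxygen path, 0.47. Which forming bond has come further on the substituted carbon at acyl oxygen path? At the transition state of the substituted carbon at acyl oxygen path, C6-C10 is further along than O5-C2.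

The charges on the atoms that meet come next. For the acyl oxygen, the charge on O5 at the transition state of the substituted carbon at ketene carbon path, -0.44 e, is more positive than that at the transition state of the substituted carbon at acyl oxygen path, -0.48 e. The alkyne carbons carry -0.06 e on C10 at the transition state of the substituted carbon at ketene carbon path and -0.07 e on C2. The same two carbons carry 0.15 e on C2 at the transition state of the substituted carbon at acyl oxygen path and -0.26 e on C10.

A second pair of barriers stands beside the first: the barrier in electronic energy above the separated molecules at B3LYP-D3(BJ)/def2-SVP in the gas phase on the substituted carbon at acyl oxygen path, 12.6 kcal/mol, is lower than that on the substituted carbon at ketene carbon path, 17.5 kcal/mol.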